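The bonds that have to be made in `N#CC[N:4]=[N+:7]=[N-:6].C[C:8](C#N)=[CH2:1]>>C[C@:8]1(C#N)[N:6]=[N:7][N:4](CC#N)[CH2:1]1` are N4-C1 and N6-C8, and no bond has to be broken outright. Two drawn double bonds, N4-N7 and C1-C8, each drop to a single bond, while N7-N6 is drawn as a double bond on both sides of the arrow. The step drawn here, read from left to right, is a 1,3-dipolar cycloaddition of an azide to an alkene. The azide `N#CC[N:4]=[N+:7]=[N-:6]` is azidoacetonitrile. It holds a chain of three nitrogen atoms, N4, N7 and N6, joined by two drawn double bonds, with a formal positive charge on the middle atom N7 and a formal negative charge on the end atom N6. The other end of the chain, N4, carries no formal charge and bears a cyanomethyl group, a methylene unit bonded to a cyano group. The alkene `C[C:8](C#N)=[CH2:1]` is methacrylonitrile. Its double bond C1-C8 joins two unlike carbons: C1 is a methylene end with two hydrogens, whereas C8 carries a methyl group and a cyano group. The alkene thus bears both of its substituents on C8. The groups on the reacting atoms are therefore three: the cyanomethyl group on N4, and the methyl and cyano groups on C8. N7 and N6 bear no substituent, and C1 bears hydrogens alone.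

The new bonds pair the ends of the two molecules in one definite way: the substituted nitrogen N4 bonds to the methylene end C1, and the negatively charged end N6 bonds to the substituted carbon C8. In the drawn product `C[C@:8]1(C#N)[N:6]=[N:7][N:4](CC#N)[CH2:1]1`, the atoms C1, C8, N6, N7 and N4 make up a ring of five atoms, and no formal charge remains. Within that ring N4 is singly bonded to N7 and to C1, and it keeps the cyanomethyl group. C1 is a methylene unit between N4 and C8. C8 now bears four different groups, namely the methyl group, the cyano group, N6 and C1, and the product is drawn with one definite configuration at this carbon. Both cyano groups are drawn unchanged. At the saddle point the reacting atoms form a ring of five atoms, with N4-C1 and N6-C8 as its two forming bonds. A path was followed from this saddle point down to both ends. Energies are electronic, at B3LYP-D3(BJ)/def2-SVP in the gas phase, counted from the complex of the two partners; how far a bond has come means the share made of its change in Wiberg bond order between the path's two ends. The step has a barrier of 18.9 kcal/mol and a reaction energy of -18.8 kcal/mol. The saddle point in numbers: N4-C1 2.07 Å (bond order 0.38) and N6-C8 2.25 Å (bond order 0.29). The 434 steps of its class, computed alike, have a median of 35% for how far the two forming bonds have come at the saddle point, and eight of ten lie between 26% and 39%; here it is 35% on the mean: this step lies inside that span. Halved at the median of their reaction energies, -21.0 kcal/mol, these steps show a median of 34% at the saddle points of the more downhill half and of 37% in the other half: in this class the bonds have come less far at the saddle points of the more downhill steps; this step is of the less downhill half. Its class beside two others computed alike, in the order of their median reaction energies; each gives that median and the median of how far the bonds have come at the saddle points: 166 steps of the kind a 1,3-dipolar cycloaddition of a nitrile ylide to an alkene: -61.9 kcal/mol, 23%; this step's own class, 434 steps: -21.0 kcal/mol, 35%; 71 steps of the kind a 1,3-dipolar cycloaddition of nitrous oxide to an alkene: +0.9 kcal/mol, 42%. Within 9 points of the median of this step's class: there lie eight of ten or more of its steps, and so much a next step of the class has to allow for; less far the more downhill that next step is. At the more reliable ωB97M-V/def2-TZVP the median reaction energy for the 1,3-dipolar cycloaddition of a nitrile ylide to an alkene would be about -70 kcal/mol in place of -61.9 kcal/mol. At ωB97M-V/def2-TZVP the median reaction energy for the 1,3-dipolar cycloaddition of nitrous oxide to an alkene would be about -5 kcal/mol in place of +0.9 kcal/mol, so over half of the steps counted for it are downhill, not uphill.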